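How much does the barrier of this step depend on the level of theory?

Let us begin with the drawing: `[H]/[N:5]=[CH:4]/[C:3](=O)[NH2:6].C[CH2:1]C>>O=[C:3]=[NH:6].C[CH:1](C)[CH2:4][NH2:5]`. In `[H]/[N:5]=[CH:4]/[C:3]([NH2:6])=O`, C4 carries one hydrogen, is double-bonded to N5 and is joined to C3, the carbon of an amide group. N5 carries one hydrogen. N6 carries two, and one of these is H6. In `C[CH2:1]C`, C1 is the central carbon, with two methyl groups and H1 on it.

Now compare the two sides of the arrow. Three bonds form: N5-H6, H1-C4 and C1-C4. Three bonds break: N6-H6, C3-C4 and C1-H1. C3-N6 rises to a double bond, and C4-N5 drops to a single bond. The products are `N=C=O` and `CC(C)CN`.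

The saddle point and the minima on both sides were optimised at B3LYP-D3(BJ)/def2-SVP. The other two levels, B3LYP/def2-SVP and M06-2X/def2-TZVP, are single points on those geometries. How high is the barrier at each of the three? What does each give for the overall step? And how large are the shifts?

Unless something else is named, an energy here is an electronic energy at B3LYP-D3(BJ)/def2-SVP in the gas phase, and a barrier is counted from the separated molecules. For the climb to the saddle point, the calculation arrives at a barrier in electronic energy above the separated molecules at B3LYP-D3(BJ)/def2-SVP in the gas phase that comes to 73.9 kcal/mol. Next comes a barrier in electronic energy above the separated molecules at B3LYP/def2-SVP//B3LYP-D3(BJ)/def2-SVP in the gas phase that comes to 79.4 kcal/mol. The third entry is a barrier in electronic energy above the separated molecules at M06-2X/def2-TZVP//B3LYP-D3(BJ)/def2-SVP in the gas phase that comes to 77.3 kcal/mol.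

Now the overall step, from one side of the arrow to the other. Here the starting entry is a reaction energy of 0.9 kcal/mol in electronic energy between the separate, relaxed molecules of the two sides at B3LYP-D3(BJ)/def2-SVP in the gas phase. Beside it stands a reaction energy of 2.0 kcal/mol in electronic energy between the separate, relaxed molecules of the two sides at B3LYP/def2-SVP//B3LYP-D3(BJ)/def2-SVP in the gas phase. Then comes a reaction energy of -2.0 kcal/mol in electronic energy between the separate, relaxed molecules of the two sides at M06-2X/def2-TZVP//B3LYP-D3(BJ)/def2-SVP in the gas phase.

What remains are the shifts in the barrier, each taken on its own. At B3LYP-D3(BJ)/def2-SVP, in electronic energy, the D3(BJ) dispersion term lowers the barrier, counted from the separated molecules, by 5.5 kcal/mol. One further comparison completes the answer to your question. Set against B3LYP-D3(BJ)/def2-SVP, M06-2X/def2-TZVP//B3LYP-D3(BJ)/def2-SVP raises the barrier, counted from the separated molecules, by 3.4 kcal/mol, both in electronic energy in the gas phase.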